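Start with what is drawn. The reactant `C=[C:5](/[N:7]=[N:4]/N)[CH:9]=O` has a central carbon, C5, that carries three things: a terminal methylene group through a double bond, the formyl group whose carbon is C9, and the nitrogen N7. N7 is doubly bonded to N4, and N4 bears a terminal amino group. The formyl carbon and N4 are thus separated by two atoms, C5 and N7.

The product `C=[C:5]=[N:7][N:4](N)[CH:9]=O` has the same atoms arranged otherwise. The formyl group now sits on N4, next to the amino group, and C5 has become the middle atom of a cumulated chain running from the methylene carbon to N7. Reading the two drawings against each other gives the bookkeeping. C9-N4 forms. C5-C9 breaks. C5-N7 rises to a double bond. N7-N4 drops to a single bond. The formyl group therefore travels from carbon to nitrogen across the C5-N7 link, and at the saddle point the reacting atoms C5, N7, N4 and C9 make up a ring of four atoms.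

For somebody who thinks about making compounds, the questions are plain ones. How high is the barrier for a formyl shift through such a ring? Where does the product lie in energy against the reactant? And how does the answer depend on the level chosen for the energy, when the structures stay as they were optimised?

Before any energy, the convention: the level is B3LYP-D3(BJ)/def2-SVP in the gas phase and the energies are given in electronic energy, unless something else is named; a barrier is counted from the minimum at the reactant end of the path. For the formyl shift the calculation finds a barrier in electronic energy above the minimum at the reactant end of the path at B3LYP-D3(BJ)/def2-SVP in the gas phase that comes to 60.7 kcal/mol. The step ends with a 14.7 kcal/mol reaction energy in electronic energy between the minima at the two ends of the path at B3LYP-D3(BJ)/def2-SVP in the gas phase.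

Now the other levels, one after another, beginning with the one whose name stands closest to that of the geometry's own. Here the outcome is a barrier in electronic energy above the minimum at the reactant end of the path at B3LYP/def2-SVP//B3LYP-D3(BJ)/def2-SVP in the gas phase that comes to 60.8 kcal/mol. Set against the starting value, in electronic energy in the gas phase, the change from B3LYP-D3(BJ)/def2-SVP to B3LYP/def2-SVP//B3LYP-D3(BJ)/def2-SVP moves the barrier, counted from the minimum at the reactant end of the path, by 0.1 kcal/mol, which counts as about the same. The product end comes with a 14.5 kcal/mol reaction energy in electronic energy between the minima at the two ends of the path at B3LYP/def2-SVP//B3LYP-D3(BJ)/def2-SVP in the gas phase.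

Next in line is a level with another name in both parts. The formyl shift has a barrier in electronic energy above the minimum at the reactant end of the path at M06-2X/def2-TZVP//B3LYP-D3(BJ)/def2-SVP in the gas phase that comes to 62.9 kcal/mol. As for the difference, in electronic energy in the gas phase, the change from B3LYP-D3(BJ)/def2-SVP to M06-2X/def2-TZVP//B3LYP-D3(BJ)/def2-SVP raises the barrier, counted from the minimum at the reactant end of the path, by 2.3 kcal/mol. The same single points yield a 13.6 kcal/mol reaction energy in electronic energy between the minima at the two ends of the path at M06-2X/def2-TZVP//B3LYP-D3(BJ)/def2-SVP in the gas phase.

One level remains. The computed result is a barrier in electronic energy above the minimum at the reactant end of the path at ωB97M-V/def2-TZVP//B3LYP-D3(BJ)/def2-SVP in the gas phase that comes to 63.1 kcal/mol, and for the two ends of the path there is a 15.8 kcal/mol reaction energy in electronic energy between the minima at the two ends of the path at ωB97M-V/def2-TZVP//B3LYP-D3(BJ)/def2-SVP in the gas phase. Against the geometry's own level, in electronic energy in the gas phase, the change from B3LYP-D3(BJ)/def2-SVP to ωB97M-V/def2-TZVP//B3LYP-D3(BJ)/def2-SVP raises the barrier, counted from the minimum at the reactant end of the path, by 2.4 kcal/mol.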